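Let us put the reaction on the board and begin with what sits around each reacting atom: `C=[C:5]=[CH2:6].CC(O)[CH2:2][CH3:9]>>C=[CH:5][CH3:6].CC(O)[CH:2]=[CH2:9]`. On the left we have the allene, and its central carbon C5 carries a double bond to each of its two neighbours. One of those neighbours is C6, a methylene end. The other is an unlabelled methylene end, and its double bond to C5 stays as drawn on both sides. Beside the allene we have the alcohol. The hydroxyl group and a methyl group share one carbon. That carbon is bonded to C2, a methylene that holds H2. C2 is bonded in turn to C9, the terminal methyl, which holds H9. So the hydroxyl group sits on the carbon next to C2, and it sits on neither of the two carbons that give up a hydrogen.

Now we read the changes off the drawing. H2 moves from C2 to C5, and H9 moves from C9 to C6. The bonds C5-H2 and C6-H9 form, while C2-H2 and C9-H9 break. C2-C9 rises to a double bond, and C6-C5 drops to a single bond. The allene becomes propene, and the alcohol becomes an alkene that still carries its hydroxyl group. At the transition state the reacting atoms form a ring of six atoms: C2, H2, C5, C6, H9 and C9.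

What would one expect from the structures alone? The forecaster reasoned that a double hydrogen transfer between closed-shell partners should be costly, because two strong carbon-hydrogen bonds must be loosened in one transition state. The forecaster argued that the central carbon of the allene should be the most favourable place to deliver a hydrogen. The forecaster judged the barrier from the balance of that cost and that help. The forecaster expected C6-H9 to change earlier than C9-H9, with C9-H9 breaking mainly after the saddle. The forecaster reasoned that relief of the cumulated double bonds should make the step give off some energy, and that this should put the transition state near the middle of the path. The forecaster expected one saddle and no hidden intermediate, so the path should run in one stage.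

Now to the calculation. We fix the terms for the energies on the board: barriers are counted from the complex of the two partners; unless something else is named they are given in electronic energy, in the gas phase, at B3LYP-D3(BJ)/def2-SVP. We fix the measure for the bonds as well: charges are IAO charges and bond orders are Wiberg bond orders in the IAO basis.

Our first stop lies on the way up, and what we watch there are the four carbon-hydrogen contacts of the ring. At 23% of the stretch of the path in which the bonds change the electronic energy at B3LYP-D3(BJ)/def2-SVP in the gas phase is 29.9 kcal/mol above the complex of the two partners, with C6-H9 at 1.76 Å (bond order 0.10), C5-H2 at 1.69 Å (0.11), C9-H9 at 1.11 Å (0.86), C2-H2 at 1.12 Å (0.83).

How high is the top of the climb? The calculation gives a 45.4 kcal/mol barrier in electronic energy above the complex of the two partners at B3LYP-D3(BJ)/def2-SVP in the gas phase. Right beside it we write a 53.2 kcal/mol barrier in electronic energy above the complex of the two partners at ωB97M-V/def2-TZVP//B3LYP-D3(BJ)/def2-SVP in the gas phase. For the height, the blind forecast of 47.0 kcal/mol for the barrier in electronic energy above the complex of the two partners at B3LYP-D3(BJ)/def2-SVP in the gas phase lies 1.6 kcal/mol over the calculated value and counts as a hit.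

Where on the path do we find this saddle? The transition state lies at 48% of the stretch of the path in which the bonds change. The blind forecast that the transition state would be central holds: judged by how far the bond changes have come, the transition state is central.

Do the bonds change together or one after the other? We compare the two breaking bonds: along the path C2-H2 and C9-H9 change together. Now the pair around H2 at the saddle: at the transition state, C2-H2 and C5-H2 are about equally far along. We look at the midpoint of each bond next. C2-H2 reaches half of its change at 47% of the stretch of the path in which the bonds change, and C5-H2 reaches half of its change at 47% of that stretch. On the side of H9, C9-H9 reaches half of its change at 51% of that stretch, and C6-H9 reaches half of its change at 51% of that stretch. Now the sequence across the ring: the blind forecast that C6-H9 would change before C9-H9 along the path stays open: the calculation does not settle it. As for the shape of the whole path, the forecast that the path would run in one stage holds: along the path the bonds change in one stage.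

Our last stop lies past the saddle, and we read the same four contacts there. At 97% of the stretch of the path in which the bonds change the electronic energy at B3LYP-D3(BJ)/def2-SVP in the gas phase is 14.1 kcal/mol above the complex of the two partners, with C6-H9 at 1.11 Å (bond order 0.91), C5-H2 at 1.08 Å (0.87), C9-H9 at 1.94 Å (0.05), C2-H2 at 1.79 Å (0.06). At 97% of that stretch the path is not yet at its end: the energy there lies 21.8 kcal/mol above the minimum at the product end of the path. The whole step has a reaction energy of -7.7 kcal/mol in electronic energy between the minima at the two ends of the path at B3LYP-D3(BJ)/def2-SVP in the gas phase.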